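In `CC(=O)[C@@H:3]1[CH:2]=[CH:6][O:5]1` an acetyl group sits on C3, which also bears one hydrogen and is bound to the ring oxygen O5 and to C2. C2 and C6 carry one hydrogen each and share the ring double bond, and O5 links C6 back to C3. The drawn ring has four members, three carbons and one oxygen. The step as drawn is `CC(=O)[C@@H:3]1[CH:2]=[CH:6][O:5]1>>CC(=O)/[CH:3]=[CH:2]/[CH:6]=[O:5]`. As drawn, from left to right, this step is a four-electron ring opening of a 2H-oxete. Reading the two sides against each other, O5-C3 breaks, C2-C3 rises to a double bond, O5-C6 rises to a double bond, and C6-C2 drops to a single bond.

The forecaster reasoned that opening the small ring would be the main driving force. It reasoned that the conjugated chain would add conjugation energy on top of that. A clearly downhill step should result. For the climb, the forecaster thought that the acetyl group would do little for the breaking C3-O5 bond. It reasoned that the barrier would come mainly from stretching that bond and pyramidalizing the carbons. The forecaster expected the s-cis shape to push the barrier up somewhat beyond that cost.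

How high is the saddle point? Unless something else is named, an energy here is an electronic energy at ωB97M-V/def2-TZVP on geometries from B3LYP-D3(BJ)/def2-SVP in the gas phase, and a barrier is counted from the reactant at its lowest located minimum. The calculation finds a barrier of 29.6 kcal/mol in electronic energy above the reactant at its lowest located minimum at ωB97M-V/def2-TZVP//B3LYP-D3(BJ)/def2-SVP in the gas phase. The blind forecast of 28.0 kcal/mol for the barrier in electronic energy above the reactant at its lowest located minimum at ωB97M-V/def2-TZVP//B3LYP-D3(BJ)/def2-SVP in the gas phase came out 1.6 kcal/mol too low, which counts as a hit.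

The minimum at the reactant end of the path is a starting point of its own. That count comes to a barrier of 29.6 kcal/mol in electronic energy above the minimum at the reactant end of the path at ωB97M-V/def2-TZVP//B3LYP-D3(BJ)/def2-SVP in the gas phase.

The same structures can also be taken through other levels. Keeping the structures of the saddle point and of the minima on both sides as B3LYP-D3(BJ)/def2-SVP gave them, the barrier in electronic energy above the reactant at its lowest located minimum in the gas phase is 25.8 kcal/mol at B3LYP-D3(BJ)/def2-SVP, 24.8 kcal/mol at B3LYP/6-31G(d), 25.0 kcal/mol at B3LYP-D3(BJ)/6-31G(d), 32.5 kcal/mol at M06-2X/6-311+G(d,p) and 29.6 kcal/mol at ωB97M-V/def2-TZVP. Each of these values can then be set beside the one from the level of the geometries. Going from B3LYP-D3(BJ)/def2-SVP to B3LYP/6-31G(d)//B3LYP-D3(BJ)/def2-SVP, in electronic energy in the gas phase, moves the barrier, counted from the reactant at its lowest located minimum, by 1.0 kcal/mol, which counts as about the same, and going from B3LYP-D3(BJ)/def2-SVP to B3LYP-D3(BJ)/6-31G(d)//B3LYP-D3(BJ)/def2-SVP, in electronic energy in the gas phase, moves the barrier, counted from the reactant at its lowest located minimum, by 0.8 kcal/mol, which counts as about the same. In the remaining comparison, going from B3LYP-D3(BJ)/def2-SVP to M06-2X/6-311+G(d,p)//B3LYP-D3(BJ)/def2-SVP, in electronic energy in the gas phase, raises the barrier, counted from the reactant at its lowest located minimum, by 6.8 kcal/mol.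

The step leads to the open chain `CC(=O)/[CH:3]=[CH:2]/[CH:6]=[O:5]`, with an aldehyde end at C6 and the acetyl group still on C3. The path closes with a -24.1 kcal/mol reaction energy in electronic energy between the minima at the two ends of the path at ωB97M-V/def2-TZVP//B3LYP-D3(BJ)/def2-SVP in the gas phase. The same path also carries a -29.1 kcal/mol reaction energy in electronic energy between the minima at the two ends of the path at B3LYP-D3(BJ)/def2-SVP in the gas phase. A further count takes the two molecules apart from the path. It comes to a -25.6 kcal/mol reaction energy in electronic energy between the separate, relaxed molecules of the two sides at ωB97M-V/def2-TZVP//B3LYP-D3(BJ)/def2-SVP in the gas phase. The blind forecast of -27.0 kcal/mol for the reaction energy in electronic energy between the separate, relaxed molecules of the two sides at ωB97M-V/def2-TZVP//B3LYP-D3(BJ)/def2-SVP in the gas phase came out 1.4 kcal/mol too low, which counts as a hit.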